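Let us put the step on the board and read it slowly: `F[C:2](CCCC/[CH:4]=[CH:6]/[CH:7]=[CH2:5])=[CH2:3]>>F[C@:2]12CCCC[C@H:4]1[CH:6]=[CH:7][CH2:5][CH2:3]2`. C2 carries the fluorine atom, and C3 beside it is a bare methylene end. A chain of four methylene groups runs from C2 to C4. C4 carries one hydrogen and opens the unit C4, C6, C7, C5: two double bonds joined by a single bond, with C5 as a second methylene end.

Looking across to the right-hand side, we find two new bonds, C5-C3 and C4-C2. C7-C6 rises to a double bond, and C5-C7, C6-C4 and C3-C2 each drop to a single bond. The product as drawn holds two six-membered rings that share one bond, with the fluorine atom on a shared carbon.

The step drawn here, read from left to right, is an intramolecular Diels-Alder reaction.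

We have one saddle point for this step, and the ring fusion there is cis. The saddle point and the minima on both sides are optimised at B3LYP-D3(BJ)/def2-SVP, and every other level on our list is a single point on those geometries. What is still open? How high is the barrier at the level of the geometries? What does each of the other levels give for this same saddle point? And how far does each of those numbers stand from the first one?

The setting, unless another is named: electronic energy, B3LYP-D3(BJ)/def2-SVP, the gas phase, with a barrier measured from the reactant at its lowest located minimum. For the climb from the open chain to the saddle point, the calculation finds a barrier that comes to 22.9 kcal/mol above the reactant at its lowest located minimum, in electronic energy at B3LYP-D3(BJ)/def2-SVP in the gas phase. We take the other levels in order: the other basis set, then the two other functionals. Our second entry on the board is a barrier that comes to 23.1 kcal/mol above the reactant at its lowest located minimum, in electronic energy at B3LYP-D3(BJ)/6-31G(d)//B3LYP-D3(BJ)/def2-SVP in the gas phase. Beside it goes, as third entry, a barrier that comes to 21.4 kcal/mol above the reactant at its lowest located minimum, in electronic energy at PBE0-D3(BJ)/def2-SVP//B3LYP-D3(BJ)/def2-SVP in the gas phase. The fourth entry is a barrier that comes to 26.7 kcal/mol above the reactant at its lowest located minimum, in electronic energy at ωB97X-D/def2-SVP//B3LYP-D3(BJ)/def2-SVP in the gas phase.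

Now the other end of the path, the closed product against the open chain. We start from a reaction energy that comes to -42.5 kcal/mol between the reactant and the product, each at its lowest located minimum, in electronic energy at B3LYP-D3(BJ)/def2-SVP in the gas phase. Beside it stands a reaction energy that comes to -42.3 kcal/mol between the reactant and the product, each at its lowest located minimum, in electronic energy at B3LYP-D3(BJ)/6-31G(d)//B3LYP-D3(BJ)/def2-SVP in the gas phase. Next comes a reaction energy that comes to -52.2 kcal/mol between the reactant and the product, each at its lowest located minimum, in electronic energy at PBE0-D3(BJ)/def2-SVP//B3LYP-D3(BJ)/def2-SVP in the gas phase. The last entry in this column is a reaction energy that comes to -50.3 kcal/mol between the reactant and the product, each at its lowest located minimum, in electronic energy at ωB97X-D/def2-SVP//B3LYP-D3(BJ)/def2-SVP in the gas phase.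

We return to the barriers and set each one beside the first entry, in the same order of levels. From B3LYP-D3(BJ)/def2-SVP to B3LYP-D3(BJ)/6-31G(d)//B3LYP-D3(BJ)/def2-SVP the barrier, counted from the reactant at its lowest located minimum, moves by 0.2 kcal/mol: the two values count as about the same; both barriers are in electronic energy in the gas phase. For the third entry, from B3LYP-D3(BJ)/def2-SVP to PBE0-D3(BJ)/def2-SVP//B3LYP-D3(BJ)/def2-SVP the barrier, counted from the reactant at its lowest located minimum, falls by 1.5 kcal/mol; both barriers are in electronic energy in the gas phase. And for the fourth entry, from B3LYP-D3(BJ)/def2-SVP to ωB97X-D/def2-SVP//B3LYP-D3(BJ)/def2-SVP the barrier, counted from the reactant at its lowest located minimum, rises by 3.8 kcal/mol; both barriers are in electronic energy in the gas phase.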